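The forecaster thought first of a ring of six atoms on seeing the two structures. The step as drawn is `Cc1ccc([C:1]([O:2][CH2:9][C:3]#[CH:5])=[CH2:4])cc1>>Cc1ccc([C:1](=[O:2])[CH2:4][CH:5]=[C:3]=[CH2:9])cc1`. The step drawn here, read from left to right, is a propargyl Claisen-type [3,3]-sigmatropic rearrangement to an allene.

Take the left side atom by atom. C1 carries the methyl-substituted benzene ring, holds a double bond to the methylene carbon C4, and holds a single bond to O2. O2 is bonded to the methylene carbon C9, and C9 is joined to C3, which holds a triple bond to the terminal carbon C5. Going round from C4, the six atoms run C4, C1, O2, C9, C3, C5, and the gap in the loop lies between C5 and C4. On the right side C1 is a ketone carbon that still bears the same benzene ring, C4 is a methylene, and C5, C3 and C9 make up an allene with C9 as its terminal methylene.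

Two drawn changes carry the step: C4-C5 forms and O2-C9 breaks. The rest of the drawing shifts with them: C1-O2 rises to a double bond, C9-C3 rises to a double bond, and C4-C1 drops to a single bond. C3-C5 goes from triple to double as drawn. The benzene ring and its methyl group appear unchanged on both sides.

From the structures one would expect two opposite pulls on the barrier. The forecaster argued that the triple-bond carbon must bend toward the allene shape, and it reasoned that this bending would make the climb harder. It thought that forming the aryl ketone would make the whole change strongly exothermic, and that this would lower the barrier somewhat. The forecaster inferred a value for the barrier from these two pulls.

The bond lengths came from a picture of the top of the climb. The forecaster reasoned that the aryl group on C1 would slightly support the partial positive character building there as the carbon-oxygen bond lengthened. It pictured a transition state of dissociative character helped by the propargyl end and the aryl group. It expected O2-C9 to be stretched, and it expected the forming C4-C5 to be longer still. The forecaster judged the cyclic array to be roughly midway through its reorganisation, and it concluded that the transition state would be central.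

Now to the energies. What follows is electronic energy at ωB97M-V/def2-TZVP on geometries from B3LYP-D3(BJ)/def2-SVP in the gas phase wherever nothing else is named, with each barrier counted from the minimum at the reactant end of the path. For the climb itself, the calculation gives a barrier in electronic energy above the minimum at the reactant end of the path at ωB97M-V/def2-TZVP//B3LYP-D3(BJ)/def2-SVP in the gas phase that comes to 27.3 kcal/mol. The blind forecast of 29.0 kcal/mol for the barrier in electronic energy above the minimum at the reactant end of the path at ωB97M-V/def2-TZVP//B3LYP-D3(BJ)/def2-SVP in the gas phase came out 1.7 kcal/mol too high, which counts as a hit. The step as a whole comes to a -27.8 kcal/mol reaction energy in electronic energy between the minima at the two ends of the path at ωB97M-V/def2-TZVP//B3LYP-D3(BJ)/def2-SVP in the gas phase. The path has a single stage.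

Next come the two bonds that the drawing changes. The computed product has C4-C5 measuring 1.52 Å at the product end of the path. The saddle point has C4-C5 measuring 2.06 Å at the transition state. For the forming bond, the forecast of 2.25 Å for C4-C5 came out 0.19 Å too long. On the breaking side, the optimised reactant has O2-C9 measuring 1.42 Å at the reactant end of the path, and the saddle point has O2-C9 measuring 1.62 Å at the transition state. The forecast of 1.95 Å for O2-C9 came out 0.33 Å too long.

Charges and bond orders give a second view of the same structures. Charges are IAO charges and bond orders are Wiberg bond orders in the IAO basis, at B3LYP-D3(BJ)/def2-SVP. The calculation places -0.36 e on O2 at the reactant end of the path and -0.38 e on O2 at the transition state. Beside that stand -0.05 e on C9 at the reactant end of the path and -0.08 e on C9 at the transition state.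

Going round the ring, the computed structure has C4-C5 with a bond order of 0.42, O2-C9 with a bond order of 0.68 and C1-O2 with a bond order of 1.22. The remaining three ring bonds are C9-C3 with a bond order of 1.25, C4-C1 with a bond order of 1.43 and C3-C5 with a bond order of 2.41. Measured against the two ends of the path, C4-C5 has covered 42% of the way to its product bond order. Likewise, O2-C9 has covered 27% of the way to its product bond order. Bond forming thus runs ahead of bond breaking, so the guess of a dissociative transition state does not hold. On average the two forming and breaking bonds stand at 34% of their change in bond order. The same pair of bonds comes with a synchronicity of 0.79 at the transition state. As to the look of the transition state, the blind forecast that the transition state would be central does not hold: this is an early transition state.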